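`C=C[C:6]([CH:9]=[CH2:3])=[O:2].C1C[CH:8]=[CH:5]1`

Two bonds have to be made here, C3-C5 and O2-C8, and none has to be broken outright. The partners are the ketone `C=C[C:6]([CH:9]=[CH2:3])=[O:2]` and the cyclobutene `C1C[CH:8]=[CH:5]1`. In the ketone, O2 is double-bonded to C6, C6 carries C9, and C9 is double-bonded to the methylene end C3. A second vinyl group sits on C6 and is drawn on both sides of the reaction. In the cyclobutene, C5 and C8 are the two carbons of the double bond. The remaining changes are changes of order: C3-C9, C6-O2 and C5-C8 each drop to a single bond, and C9-C6 rises to a double bond. The whole change is written `C=C[C:6]([CH:9]=[CH2:3])=[O:2].C1C[CH:8]=[CH:5]1>>C=C[C:6]1=[CH:9][CH2:3][C@H:5]2CC[C@H:8]2[O:2]1`. The product `C=C[C:6]1=[CH:9][CH2:3][C@H:5]2CC[C@H:8]2[O:2]1` has a new ring of six atoms, made up of O2, C6, C9, C3, C5 and C8, and keeps the ring of four, now saturated, fused to it at C5 and C8.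

Where, then, is the fork? It lies in no bond at all. Both paths start from the same two molecules, make the same two bonds and arrive at the same product as drawn. They go by different names, exo and endo, and each passes through its own transition state, in which the reacting atoms form a ring of six atoms. A name is no number, and a sceptic lets neither name stand in for one. Four things have to be known before anything can be said. What is the reaction energy on each path? Where does each transition state stand on its way? What barrier does each path have? And if the barriers differ, what in the transition states differs with them?

The terms of any energy have to be fixed before the number can mean anything. Unless something else is named, an energy here is an electronic energy at ωB97M-V/def2-TZVP on geometries from B3LYP-D3(BJ)/def2-SVP in the gas phase, and a barrier is counted from the separated molecules. Start with the two ends of the reaction, the part of the question that needs no transition state. Do the two paths really arrive at the same energy? In the calculation, the reaction energy in electronic energy between the separate, relaxed molecules of the two sides at ωB97M-V/def2-TZVP//B3LYP-D3(BJ)/def2-SVP in the gas phase on the endo path, -36.9 kcal/mol, and that on the exo path, -36.9 kcal/mol, are about the same. The way between the two ends is a separate question.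

For that way, a measure of bonding is needed, and it has to be named in advance: by bond order is meant the Wiberg bond order in the IAO basis, by charge the IAO charge, at B3LYP-D3(BJ)/def2-SVP. Where on the way from the separated molecules to the product does each saddle point stand? The transition state is early in both paths.

Height is a separate matter again, and it is the number that the fork waits on. What barrier does each path have, exo and endo alike? Going from the endo path to the exo path raises the barrier in electronic energy above the separated molecules at ωB97M-V/def2-TZVP//B3LYP-D3(BJ)/def2-SVP in the gas phase by 1.3 kcal/mol, from 18.2 kcal/mol to 19.5 kcal/mol. On the fork itself, the endo path is favoured over the exo path, of the paths computed.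

A gap between two barriers invites a search for its source, and a sceptic takes the transition states one quantity at a time. Do the two saddle points differ in how far the forming bonds have come, or in the charges on the atoms that meet? The two paths are about the same in the mean share of their change in bond order that the two forming bonds have made, the charge on C3, the charge on O2, the charge on C5, the charge on C8 and the synchronicity, all at the transition state.

One statement on a single path can still be asked for. Which of the two new bonds has come further on the endo path? At the endo transition state, C3-C5 is further along than O2-C8.

A careful reader wants a second reading of the same two saddle points before leaving them, and the calculation has one. The barrier in electronic energy above the separated molecules at B3LYP-D3(BJ)/def2-SVP in the gas phase on the endo path, 12.0 kcal/mol, and that on the exo path, 12.9 kcal/mol, are about the same.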